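Which bonds have to be made and broken in `O=[c:5]1[o:6][c:8](-c2cccc(-c3ccc(Br)cc3)c2)[n:7][s:9]1>>O=[C:5]=[O:6].Brc1ccc(-c2cccc([C:8]#[N+:7][S-:9])c2)cc1`, what stands on each side of it, and what margin does a further step of its class call for?

As drawn, from left to right, this step is a loss of carbon dioxide from a 1,3,4-oxathiazol-2-one to a nitrile sulfide.

The bonds to be broken are C8-O6 and S9-C5; no pair of atoms that is apart on the left is bonded on the right. The left side is one molecule, built on a five-membered ring of two carbons, one oxygen, one nitrogen and one sulfur, with a carbonyl oxygen outside the ring. In that ring, C5 carries the carbonyl oxygen and is bonded to O6 and S9, while C8 is bonded to O6 and N7, and N7 is bonded to S9. C8 bears an aryl group, a benzene ring that carries a second benzene ring at the meta position relative to C8. This second ring has a bromine atom para to the link between the two rings.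

The right side holds two molecules. One is carbon dioxide, in which C5 is bonded to O6 and to the former carbonyl oxygen, and C5-O6 rises to a double bond. The other is the nitrile sulfide, a chain of C8, N7 and S9 that bears the aryl group at its carbon end. C8-N7 is a triple bond there. N7 carries a formal positive charge, and S9, bonded to N7 alone, carries a formal negative charge. The left side has no formal charges, and each molecule on the right is neutral overall.

The comparison is of electronic energies in the gas phase; reaction energies are differences between the separate, relaxed molecules of the two sides; one set of geometries, optimised at B3LYP-D3(BJ)/def2-SVP, serves both levels. For this step the calculation gives a reaction energy of 17.4 kcal/mol at M06-2X/def2-TZVP and of 22.1 kcal/mol at ωB97M-V/def2-TZVP: the reaction energy shifts by +4.7 kcal/mol. For this class (261 counted steps), the shift has a median of +4.7 kcal/mol, eight of ten from +4.4 kcal/mol to +5.0 kcal/mol; this step, one of those counted, lies inside that span. For a further step in this class, its reaction energy at M06-2X/def2-TZVP plus 4.7 kcal/mol stands for the one at ωB97M-V/def2-TZVP, give or take 0.3 kcal/mol, that span's farthest reach from its median; the margin tells how well the one level can stand in for the other in this class, not how accurate either is. Worked on this step, 17.4 kcal/mol plus 4.7 kcal/mol makes 22.1 kcal/mol: the value at ωB97M-V/def2-TZVP, to the tenth.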